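`CC(C)OC(C)(C)[CH:1]=[O+:5][BH3-:3]`

The step starts from a structure in which C1 carries one hydrogen and is joined to a carbon that bears two methyl groups and an isopropoxy group, while O5 stands between C1 and B3, and B3 holds three hydrogens, H3 among them. As drawn, O5 carries a formal positive charge and B3 a formal negative one: `CC(C)OC(C)(C)[CH:1]=[O+:5][BH3-:3]>>CC(C)OC(C)(C)[CH2:1][O:5][BH2:3]`. As drawn, from left to right, this step is a hydride shift from boron to carbon in the Lewis adduct of a borane and a carbonyl compound. Reading the two sides against each other, H3-C1 forms, B3-H3 breaks and C1-O5 drops to a single bond. The product as drawn has no formal charges, and C1 and B3 each hold two hydrogens.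

The saddle point between these structures and the minima on both sides were optimised at B3LYP-D3(BJ)/def2-SVP; each other level discussed here is a single point on those geometries. How high is the barrier for carrying H3 from B3 over to C1? What energy belongs to the whole step? And how far do these two numbers differ from one level to the next?

Energies are given in electronic energy at B3LYP-D3(BJ)/def2-SVP in the gas phase and a barrier is counted from the reactant at its lowest located minimum, unless something else is named. For the level of the geometries themselves, the calculation arrives at a barrier of 14.9 kcal/mol at B3LYP-D3(BJ)/def2-SVP in the gas phase, in electronic energy, above the reactant at its lowest located minimum. The whole step comes out as a -38.4 kcal/mol reaction energy at B3LYP-D3(BJ)/def2-SVP in the gas phase, in electronic energy, between the reactant and the product, each at its lowest located minimum.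

The other levels can be taken one functional after another, and within each functional one basis set after another. Take B3LYP/def2-SVP as the next case. Its single point on the same geometries yields a barrier of 16.0 kcal/mol at B3LYP/def2-SVP//B3LYP-D3(BJ)/def2-SVP in the gas phase, in electronic energy, above the reactant at its lowest located minimum. For the whole step there is a -37.9 kcal/mol reaction energy at B3LYP/def2-SVP//B3LYP-D3(BJ)/def2-SVP in the gas phase, in electronic energy, between the reactant and the product, each at its lowest located minimum. Set against B3LYP-D3(BJ)/def2-SVP, B3LYP/def2-SVP//B3LYP-D3(BJ)/def2-SVP raises the barrier, counted from the reactant at its lowest located minimum, by 1.1 kcal/mol; both barriers are in electronic energy in the gas phase.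

What does a change of basis set bring, with the geometries left as they are? The answer for B3LYP-D3(BJ)/def2-TZVP is a barrier of 14.3 kcal/mol at B3LYP-D3(BJ)/def2-TZVP//B3LYP-D3(BJ)/def2-SVP in the gas phase, in electronic energy, above the reactant at its lowest located minimum, and the whole step stands at a -36.9 kcal/mol reaction energy at B3LYP-D3(BJ)/def2-TZVP//B3LYP-D3(BJ)/def2-SVP in the gas phase, in electronic energy, between the reactant and the product, each at its lowest located minimum. Set against B3LYP-D3(BJ)/def2-SVP, B3LYP-D3(BJ)/def2-TZVP//B3LYP-D3(BJ)/def2-SVP moves the barrier, counted from the reactant at its lowest located minimum, by 0.6 kcal/mol: the two values count as about the same; both barriers are in electronic energy in the gas phase.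

A second functional enters with PBE0-D3(BJ)/def2-SVP. Here the saddle point has a barrier of 13.5 kcal/mol at PBE0-D3(BJ)/def2-SVP//B3LYP-D3(BJ)/def2-SVP in the gas phase, in electronic energy, above the reactant at its lowest located minimum, and the whole step has a -38.8 kcal/mol reaction energy at PBE0-D3(BJ)/def2-SVP//B3LYP-D3(BJ)/def2-SVP in the gas phase, in electronic energy, between the reactant and the product, each at its lowest located minimum. Set against B3LYP-D3(BJ)/def2-SVP, PBE0-D3(BJ)/def2-SVP//B3LYP-D3(BJ)/def2-SVP lowers the barrier, counted from the reactant at its lowest located minimum, by 1.4 kcal/mol; both barriers are in electronic energy in the gas phase. The companion level PBE0-D3(BJ)/def2-TZVP gives a barrier of 12.7 kcal/mol at PBE0-D3(BJ)/def2-TZVP//B3LYP-D3(BJ)/def2-SVP in the gas phase, in electronic energy, above the reactant at its lowest located minimum. Its value for the whole step is a -37.6 kcal/mol reaction energy at PBE0-D3(BJ)/def2-TZVP//B3LYP-D3(BJ)/def2-SVP in the gas phase, in electronic energy, between the reactant and the product, each at its lowest located minimum. Set against B3LYP-D3(BJ)/def2-SVP, PBE0-D3(BJ)/def2-TZVP//B3LYP-D3(BJ)/def2-SVP lowers the barrier, counted from the reactant at its lowest located minimum, by 2.2 kcal/mol; both barriers are in electronic energy in the gas phase.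

One level remains, with a functional and a basis set of its own: M06-2X/6-311+G(d,p). The single point there yields a barrier of 12.9 kcal/mol at M06-2X/6-311+G(d,p)//B3LYP-D3(BJ)/def2-SVP in the gas phase, in electronic energy, above the reactant at its lowest located minimum. The whole step comes to a -41.7 kcal/mol reaction energy at M06-2X/6-311+G(d,p)//B3LYP-D3(BJ)/def2-SVP in the gas phase, in electronic energy, between the reactant and the product, each at its lowest located minimum. Set against B3LYP-D3(BJ)/def2-SVP, M06-2X/6-311+G(d,p)//B3LYP-D3(BJ)/def2-SVP lowers the barrier, counted from the reactant at its lowest located minimum, by 2.0 kcal/mol; both barriers are in electronic energy in the gas phase.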